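I start with what the forecaster had in front of it. It saw the structures, the bonds that change and what was asked. It saw none of the calculated numbers.

I read the drawing first: `N(C[C@@H]1OC(=O)N(c2cc(c(cc2)N2CCN(CC2)c2nn[c:7](c(C)c2)[Cl:2])F)C1)C(C)=O.C[S-:3]>>Cc1cc(N2CCN(c3ccc(cc3F)N3C(O[C@H](C3)CNC(=O)C)=O)CC2)nn[c:7]1[S:3]C.[Cl-:2]`. The drawing shows an attack by an anion at a halogen-bearing aromatic carbon. C7-S3 forms. C7-Cl2 breaks, and chloride leaves.

Now the forecaster's reasoning. The forecaster reasoned that the two ring nitrogens should activate C7 by taking up negative charge. The forecaster thought the piperazine nitrogen would donate electron density into the ring and reduce its ability to accept charge. The forecaster reasoned that chloride would be the more stable anion in the gas phase, so the step should release energy. With that release of energy, the transition state was expected to come slightly early. The forecaster expected the incoming bond C7-S3 to remain somewhat long and well stretched against a normal bond of that kind. The forecaster expected C7-Cl2 to be lengthened moderately.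

The barrier came next in that reasoning. The forecaster judged that a soft, delocalized thiolate would be a modest nucleophile here, but was mistaken to call it delocalized, as methanethiolate holds its charge on sulfur. The forecaster expected weak contacts to polarized hydrogens, such as the amide hydrogen, to bind the two partners, and that binding should be partly given up at C7. The forecaster concluded that the barrier should carry both of these costs, along with the cost of the deactivated ring.

Now the calculation. Energies are gas-phase electronic energy, measured from the partners' complex. The structures and energies were computed with OrbMol v2, which is a neural network potential.

I take the balance of the step first. The calculation returns a reaction energy that comes to -16.9 kcal/mol from one end of the path to the other, where the products remain together as one complex.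

Next, the height. The step has a barrier that comes to 23.4 kcal/mol. The blind forecast of 18.0 kcal/mol for the barrier proved 5.4 kcal/mol too low. The barrier counts from one arrangement and conformer of the partners, and a lower one may exist.

Now the geometry. Bond orders (Wiberg) and charges were computed with GFN2-xTB.

I take the new bond. The computed structure has C7-S3 of length 2.11 Å in the transition state. The guess of 2.18 Å for C7-S3 lay 0.07 Å too long. For this bond I also note a C7-S3 bond order of 0.59. Next comes a C7-S3 distance of 1.78 Å at the product end of the path.

Now the bond to chlorine. I note a C7-Cl2 bond order of 0.77 in the transition state. I set two distances side by side: a C7-Cl2 distance of 1.75 Å in the path's first minimum and a C7-Cl2 distance of 1.91 Å at the transition state. The forecast of 2.03 Å for C7-Cl2 turned out 0.12 Å too long. The potential stands in for ωB97M-V with def2-TZVPD. To agree with DFT on similar steps, the energy of the saddle point was lowered by three tenths of a kcal/mol.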